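Which bonds have to be made and broken in `O=[N+]([O-])[C:5](CCC/[CH:6]=[CH:4]/[CH:3]=[CH2:7])=[CH2:1]>>O=[N+]([O-])[C@:5]12CCC[C@@H:6]1[CH:4]=[CH:3][CH2:7][CH2:1]2`, and what does the calculation give for the barrier of this step?

As drawn, from left to right, this step is an intramolecular Diels-Alder reaction.

Two new bonds have to be made: C7-C1 and C6-C5. No bond breaks outright, and four further bonds change their order. C3-C4 rises to a double bond. C7-C3 drops to a single bond, C4-C6 drops to a single bond, and C1-C5 drops to a single bond.

The reactant is an open chain with no ring. Its diene runs over four carbons: C7 is a methylene end double-bonded to C3, C3 is joined by a single bond to C4, and C4 is double-bonded to C6. C3, C4 and C6 each bear one hydrogen. C6 also carries a tether of three methylene groups, and this tether ends at C5. C5 bears no hydrogen: it carries the nitro group, with its formal plus on nitrogen and formal minus on one oxygen, and it is double-bonded to C1, a second methylene end. No bond of the tether or of the nitro group changes.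

The product is bicyclic, with two new rings that share the new bond C6-C5. The six-membered ring runs through C5, C6, C4, C3, C7 and C1, and the five-membered ring consists of C5, C6 and the three tether carbons. C5 now bears the nitro group and three ring carbons, and C6 bears one hydrogen and three ring carbons; both are drawn as stereocentres. C7 and C1 are ring methylene groups.

Both barriers count from the reactant at its lowest located minimum, at B3LYP-D3(BJ)/def2-SVP in the gas phase, with geometries and harmonic frequencies of that level; in this class one molecule passes through the saddle point.

The energy that vibrations keep at absolute zero, the zero-point energy, differs between starting point and saddle point: that difference is added.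

This reaction's barrier: 17.6 kcal/mol in electronic energy, 18.4 kcal/mol with zero-point energy; the correction is +0.8 kcal/mol.

338 reactions of the class are counted: their median correction is +0.8 kcal/mol, and four of five run from +0.4 kcal/mol to +1.1 kcal/mol.

A margin of 0.4 kcal/mol around the electronic barrier plus 0.8 kcal/mol took in at least four in five of these reactions: keep it for a further reaction.

17.6 kcal/mol plus 0.8 kcal/mol makes 18.4 kcal/mol; computed: 18.4 kcal/mol; the gap, 0.0 kcal/mol, lies inside the margin.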